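Start with what the drawing holds: `C[O:2][C:4]Cl.CC(=O)OC[SiH3:1]>>CC(=O)OC[SiH2:1][C@@H:4](Cl)[O:2]C`. C4 bears a chlorine and the methoxy oxygen O2, and it has no hydrogen of its own. Si1 bears three hydrogens, H1 among them, and a methylene group that leads on to the ester group. C4-Si1 forms, C4-H1 forms, and Si1-H1 breaks.

The step drawn here, read from left to right, is an insertion of a singlet carbene into the Si-H bond of a hydrosilane.

What has to be known before anyone says "the barrier"? Which kind of energy is meant? From which zero is it counted? And how high is the saddle point on each of those counts?

A convention comes first: unless the sentence names something else, read every energy as electronic energy at ωB97M-V/def2-TZVP on geometries from B3LYP-D3(BJ)/def2-SVP in the gas phase and every barrier as measured from the separated molecules. On that convention, the calculation gives a barrier of 20.1 kcal/mol at ωB97M-V/def2-TZVP//B3LYP-D3(BJ)/def2-SVP in the gas phase, in electronic energy, above the separated molecules.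

Bare electronic energy leaves the vibrations out, so the sceptic asks for them next. Zero-point energy brings a barrier of 20.5 kcal/mol at ωB97M-V/def2-TZVP//B3LYP-D3(BJ)/def2-SVP in the gas phase, in electronic energy with zero-point energy, above the separated molecules. Enthalpy brings a barrier of 20.5 kcal/mol at ωB97M-V/def2-TZVP//B3LYP-D3(BJ)/def2-SVP in the gas phase, in enthalpy, above the separated molecules. What of free energy, the quantity many readers mean by a barrier? The harmonic treatment yields a barrier of 32.9 kcal/mol at ωB97M-V/def2-TZVP//B3LYP-D3(BJ)/def2-SVP in the gas phase, in free energy (harmonic, 1 atm), above the separated molecules.

That treatment is open to question for soft vibrations. The treatment of low modes after Grimme gives each vibration an entropy between that of a harmonic oscillator and that of a free rotor, nearer the rotor the softer the vibration, while zero-point energy and enthalpy stay harmonic. With it, the calculation arrives at a barrier of 33.3 kcal/mol at ωB97M-V/def2-TZVP//B3LYP-D3(BJ)/def2-SVP in the gas phase, in free energy (low modes after Grimme, 1 atm), above the separated molecules.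

One choice remains within free energy: the standard state. The harmonic treatment now yields a barrier of 31.0 kcal/mol at ωB97M-V/def2-TZVP//B3LYP-D3(BJ)/def2-SVP in the gas phase, in free energy (harmonic, 1 M), above the separated molecules. The treatment of low modes now yields a barrier of 31.5 kcal/mol at ωB97M-V/def2-TZVP//B3LYP-D3(BJ)/def2-SVP in the gas phase, in free energy (low modes after Grimme, 1 M), above the separated molecules.

Every count so far starts from the separated molecules. Is that the right place to start? The two partners also form a complex, and that minimum offers a zero of its own. Taken as the start, it gives a barrier of 25.9 kcal/mol at ωB97M-V/def2-TZVP//B3LYP-D3(BJ)/def2-SVP in the gas phase, in electronic energy, above the complex of the two partners. Free energy on this zero comes out as a barrier of 27.9 kcal/mol at ωB97M-V/def2-TZVP//B3LYP-D3(BJ)/def2-SVP in the gas phase, in free energy (harmonic, 1 M), above the complex of the two partners.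

How far apart do the two zeros lie? Counted from the complex of the two partners the barrier in electronic energy at B3LYP-D3(BJ)/def2-SVP in the gas phase is 9.2 kcal/mol higher than counted from the separated molecules. The depth of the complex is no sharp number here: in a double-zeta basis close partners borrow each other's basis functions, and that lowers both the complex and the transition state by a few kcal/mol against the separated molecules.

Where does the step lead once the saddle point is passed? The path has a reaction energy of -53.7 kcal/mol at B3LYP-D3(BJ)/def2-SVP in the gas phase, in electronic energy, between the minima at the two ends of the path. It also has a reaction energy of -53.7 kcal/mol at ωB97M-V/def2-TZVP//B3LYP-D3(BJ)/def2-SVP in the gas phase, in electronic energy, between the minima at the two ends of the path.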